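The bonds to be made and broken can all be read from the reaction as drawn: `Clc1ccccc1/[CH:5]=[CH:9]/[CH:4]=[CH:2]\[CH:7]=[CH2:6]>>Clc1ccccc1[C@H:5]1[CH2:6][CH:7]=[CH:2][CH:4]=[CH:9]1`. The step drawn here, read from left to right, is a 6 pi electrocyclic ring closure. Which bond has to be made? C6-C5 forms, and you will find no other new bond between two atoms that were apart. Which bond has to be broken outright? None: every other change on the list is a change of order along one chain, and you can follow each of them with the structure in front of you.

What is the reactant? It is an open chain of six carbons, running C5, C9, C4, C2, C7, C6, with double bonds between C5 and C9, between C4 and C2, and between C7 and C6. What sits at the two ends of that chain? C6 is a methylene end with two hydrogens. C5 bears one hydrogen and a benzene ring, and that ring has a chlorine on the carbon next to the one bound to C5, which makes it an ortho-chlorophenyl group. C9, C4, C2 and C7 each bear one hydrogen and no other group. Across the double bond between C4 and C2, you see C9 and C7 drawn on the same side. Across the double bond between C5 and C9, the aryl ring and C4 are drawn on opposite sides.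

Now the orders. C6-C7 drops to a single bond, C2-C4 drops to a single bond, and C9-C5 drops to a single bond. C7-C2 rises to a double bond, and C4-C9 rises to a double bond.

What is new in the product? It has a six-membered ring, closed by C6-C5, with its two double bonds at C7-C2 and C4-C9. C5 now bears the ortho-chlorophenyl group, one hydrogen, C6 and C9, and it is drawn as a stereocentre.

Both barriers are electronic energies in the gas phase, counted from the reactant at its lowest located minimum, on geometries from B3LYP-D3(BJ)/def2-SVP. 30.4 kcal/mol at B3LYP/def2-SVP, 26.7 kcal/mol at B3LYP-D3(BJ)/def2-SVP: this step's barrier moves by -3.7 kcal/mol between the two. For that change the class's median is -1.5 kcal/mol over 171 steps computed alike; eight of ten lie between -3.3 kcal/mol and -1.0 kcal/mol; this step lies under the lower end of that span. Add the class's median to a barrier at B3LYP/def2-SVP: in eight of ten or more of these steps the sum lay within 1.8 kcal/mol of the barrier at B3LYP-D3(BJ)/def2-SVP; on a next step of the class allow for as much. This step's own sum, 28.9 kcal/mol, misses its barrier at B3LYP-D3(BJ)/def2-SVP by 2.2 kcal/mol: more than the allowance.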